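`CC[c:8]1o[cH:7][cH:6][cH:2]1.COC(=O)OC[CH:1]=[O:9]`

An ethyl group sits on C8 of the furan `CC[c:8]1o[cH:7][cH:6][cH:2]1`, on a ring carbon next to the ring oxygen, and C7, on the far side of that oxygen, carries a hydrogen. In the partner `COC(=O)OC[CH:1]=[O:9]`, C1 is the carbon of an aldehyde group, doubly bonded to O9 and attached to a methylene that leads through an oxygen to a methyl carbonate group. The two molecules combine as `CC[c:8]1o[cH:7][cH:6][cH:2]1.COC(=O)OC[CH:1]=[O:9]>>CC[C@:8]12O[C@H:7]([CH:6]=[CH:2]1)[O:9][C@@H:1]2COC(=O)OC`. Two bonds form, C8-C1 and C7-O9. C1-O9 drops to a single bond. C8-C2 drops to a single bond, C6-C7 drops to a single bond, and C2-C6 rises to a double bond, so the furan oxygen ends up as a bridge between C8 and C7. C7 then carries two oxygens, the furan oxygen and O9, and C8 holds the ethyl group beside C1 with its methyl carbonate chain.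

As drawn, from left to right, this step is a hetero-Diels-Alder reaction of a diene with a heterodienophile.

The saddle point of this step and the minima on both sides were optimised at B3LYP-D3(BJ)/def2-SVP in gas phase, and every other level discussed here is a single point on those structures. At the saddle point the reacting atoms form a ring of six atoms, and the transition state is endo. How high is the barrier, and what is the energy of the reaction? How far do these two numbers differ from level to level, and does the reaction energy keep its sign?

Unless the sentence names something else, read every energy as electronic energy at B3LYP-D3(BJ)/def2-SVP in the gas phase and every barrier as measured from the separated molecules. For this step the calculation finds an 18.8 kcal/mol barrier in electronic energy above the separated molecules at B3LYP-D3(BJ)/def2-SVP in the gas phase. Beside that barrier stands a reaction energy of 2.4 kcal/mol in electronic energy between the separate, relaxed molecules of the two sides at B3LYP-D3(BJ)/def2-SVP in the gas phase.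

Three single-point levels remain to be examined. First comes B3LYP/6-31G(d). How high is the barrier there? The computed value is a 26.4 kcal/mol barrier in electronic energy above the separated molecules at B3LYP/6-31G(d)//B3LYP-D3(BJ)/def2-SVP in the gas phase. For the overall step the calculation yields a reaction energy of 9.1 kcal/mol in electronic energy between the separate, relaxed molecules of the two sides at B3LYP/6-31G(d)//B3LYP-D3(BJ)/def2-SVP in the gas phase. Set against B3LYP-D3(BJ)/def2-SVP, B3LYP/6-31G(d)//B3LYP-D3(BJ)/def2-SVP raises the barrier, counted from the separated molecules, by 7.6 kcal/mol; both barriers are in electronic energy in the gas phase.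

Another functional enters with PBE0-D3(BJ)/def2-TZVP. Here the step has an 18.5 kcal/mol barrier in electronic energy above the separated molecules at PBE0-D3(BJ)/def2-TZVP//B3LYP-D3(BJ)/def2-SVP in the gas phase. The two sides of the reaction are separated by a reaction energy of -1.5 kcal/mol in electronic energy between the separate, relaxed molecules of the two sides at PBE0-D3(BJ)/def2-TZVP//B3LYP-D3(BJ)/def2-SVP in the gas phase. Set against B3LYP-D3(BJ)/def2-SVP, PBE0-D3(BJ)/def2-TZVP//B3LYP-D3(BJ)/def2-SVP moves the barrier, counted from the separated molecules, by 0.3 kcal/mol: the two values count as about the same; both barriers are in electronic energy in the gas phase.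

The remaining level is ωB97X-D/def2-TZVP. Its computed barrier is a 23.4 kcal/mol barrier in electronic energy above the separated molecules at ωB97X-D/def2-TZVP//B3LYP-D3(BJ)/def2-SVP in the gas phase. The two sides of the reaction are here separated by a reaction energy of 2.3 kcal/mol in electronic energy between the separate, relaxed molecules of the two sides at ωB97X-D/def2-TZVP//B3LYP-D3(BJ)/def2-SVP in the gas phase. Set against B3LYP-D3(BJ)/def2-SVP, ωB97X-D/def2-TZVP//B3LYP-D3(BJ)/def2-SVP raises the barrier, counted from the separated molecules, by 4.6 kcal/mol; both barriers are in electronic energy in the gas phase.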